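Start with what you can read off the drawing, the groups on and next to the reacting atoms: `[N-:2]=[N+:5]=[O:6].C[C:9](C)=[CH:1]Oc1ccccc1>>C[C:9]1(C)[N:2]=[N:5][O:6][C@H:1]1Oc1ccccc1`. As drawn, from left to right, this step is a 1,3-dipolar cycloaddition of nitrous oxide to an alkene.

What is the first molecule? Nitrous oxide is a chain of three atoms with N5 in the middle, doubly bonded to N2 at one end and to O6 at the other; N2 carries the formal negative charge and N5 the formal positive charge. And the second molecule? It is an alkene with its double bond between C1 and C9. C9 bears two methyl groups, while C1 bears one hydrogen and a phenoxy group, attached through its oxygen.

What stands on the product side? You have one molecule, a ring of five atoms running C9, N2, N5, O6, C1 and back to C9. Which bonds are new? O6-C1 forms, joining the end oxygen to the carbon with the phenoxy group, and N2-C9 forms, joining the end nitrogen to the carbon with the two methyl groups. Which are gone? No link between two atoms is lost outright: O6-N5 drops to a single bond, and C1-C9 drops to a single bond. The product carries no formal charges. C1 now bears two oxygens and is drawn as a stereocentre.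

The energies are electronic, in the gas phase; the two levels differ in how the energy is computed, not in the structures: the geometries are those of B3LYP-D3(BJ)/def2-SVP; a reaction energy is the difference between the separate, relaxed molecules of the two sides. The reaction energy of this step is -12.1 kcal/mol at B3LYP-D3(BJ)/def2-SVP, -18.0 kcal/mol at ωB97M-V/def2-TZVP; that is a shift of -5.9 kcal/mol. Over 152 counted steps of this class, the same change of level shifts the reaction energy by -5.0 kcal/mol in the median, by -6.2 kcal/mol to -3.9 kcal/mol in eight of ten; this step is among those counted and lies inside that span. For a further step in this class, take 5.0 kcal/mol off the value at B3LYP-D3(BJ)/def2-SVP, and the result estimates that step's reaction energy at ωB97M-V/def2-TZVP, with a margin of 1.2 kcal/mol, as far as that span reaches from the median; the margin is on the shift between the two levels alone, not on how accurate either level is. For this step the rule yields -12.1 kcal/mol less 5.0 kcal/mol, that is -17.1 kcal/mol; the value computed at ωB97M-V/def2-TZVP is -18.0 kcal/mol; the difference, 0.9 kcal/mol, is inside the margin.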